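Look at the groups that sit around the reacting atoms in this reaction as drawn: `C1C[C:9]1([OH:8])[CH3:2]>>[CH4:2].C1C[C:9]1=[O:8]`. What is called its class here: steps of two public data sets, computed anew, whose bonds form, break and change in order between the same elements and in the same pattern as this one's.

Start on the left, with `[CH3:2][C:9]1([OH:8])CC1`. What is it? It is a cyclopropane ring in which one ring carbon, C9, carries both a hydroxyl group and a methyl group. C9 therefore holds four bonds to other heavy atoms: two to the methylene carbons of the ring, one to O8 and one to C2. It bears no hydrogen. What about the other reacting atoms? C2 is the methyl carbon, with three hydrogens of its own and C9 as its remaining neighbour. O8 is the hydroxyl oxygen, bonded to C9 and to H8, and H8 is the hydroxyl hydrogen. The two methylene carbons of the ring carry no labels, and each is bonded to C9 and to the other. You will find no formal charge anywhere in the drawing.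

Which bonds have to change? Compare the two sides. The O8-H8 bond breaks, and the C2-C9 bond breaks. The C2-H8 bond forms in the same step, and C9-O8 rises to a double bond. What comes out? You get methane, `[CH4:2]`, and cyclopropanone, `[O:8]=[C:9]1CC1`. The methyl carbon now bears a fourth hydrogen, and C9 now bears a carbonyl oxygen. The three-membered ring stands as drawn on both sides. And what shape do the reacting atoms take at the saddle point? There C2, H8, O8 and C9 form a ring of four atoms.

Geometries from B3LYP-D3(BJ)/def2-SVP; on them electronic energies in the gas phase, barriers from the minimum at the reactant end of the path. 0.0 kcal/mol: by so much this step's barrier moves from B3LYP/def2-SVP, 94.9 kcal/mol, to B3LYP-D3(BJ)/def2-SVP, 94.9 kcal/mol. Eight of ten of the 194 steps of its class computed alike show a move between -0.4 kcal/mol and +0.4 kcal/mol, with a median of 0.0 kcal/mol: this step lies inside that span. A small median move, 0.0 kcal/mol: what counts on a next step of this class computed alike is the allowance, 0.4 kcal/mol around the barrier at B3LYP/def2-SVP with the median added: it held in eight of ten or more of these steps. On this step itself 94.9 kcal/mol with the median added gives 94.9 kcal/mol, 0.0 kcal/mol from the 94.9 kcal/mol at B3LYP-D3(BJ)/def2-SVP: within that allowance; with nothing added the two barriers lie 0.0 kcal/mol apart; this step is one of the 194 steps counted.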